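Start with the groups on the atoms that will react. One molecule, `C=C[C:3]#[N+:2][O-:9]`, has a chain of three atoms, C3, N2 and O9, with a vinyl group on C3. As drawn, C3 is triply bonded to N2, N2 carries a formal positive charge, and O9, at the end of the chain, carries a formal negative charge and has nothing else attached. The vinyl group's own double bond sits directly next to C3. The other molecule, `[CH2:5]=[C:1](CC)C(=O)OC`, is a methyl acrylate with an ethyl group on the carbon that bears the ester. Its double bond is C1-C5. C1 holds the ethyl group and the ester group and has no hydrogen. C5 is a plain methylene end, with two hydrogens and no other group.

The two molecules join at both ends of the chain. Two new bonds form, C3-C1 and O9-C5. In the same step, C3-N2 drops to a double bond and C1-C5 drops to a single bond. As drawn, no bond breaks, and the formal charges on N2 and O9 are gone.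

The product, `C=C[C:3]1=[N:2][O:9][CH2:5][C@@:1]1(CC)C(=O)OC`, has a ring of five atoms, which runs C3, N2, O9, C5, C1 and back to C3. The vinyl group stays on C3 with its double bond intact, so it ends up on a ring carbon next to N2. The ethyl and ester groups both stay on C1, which now has four different groups around it and is drawn as one specific stereocentre. C5 remains a methylene, now a ring member between O9 and C1.

For this reaction's class there is a card, counted over 48 reactions that we computed ourselves; as drawn, each is a 1,3-dipolar cycloaddition of a nitrile oxide to an alkene, and each has a path that joins its two ends; all of them are computed here along the path that bonds the substituted carbon of the alkene to the carbon end of the dipole, pair a nitrile oxide with a 1,1-disubstituted alkene, and vary in the group on the nitrile oxide's carbon and in the group on the acrylate carbon that bears the ester. The level is ωB97M-V/def2-TZVP//B3LYP-D3(BJ)/def2-SVP in the gas phase, the energies are electronic, and a barrier counts from the separated molecules. The card's median barrier is 11.9 kcal/mol, and eight of ten of its barriers lie between 9.2 kcal/mol and 14.7 kcal/mol. As an estimate for a member left out, the median of the others has a mean absolute error of 1.8 kcal/mol; for 58% of the members it lies within two kcal/mol. For this reaction the estimate, the median of the other members, is 11.8 kcal/mol. The barrier from the calculation itself is 11.9 kcal/mol. That lies inside the span of the card's middle eight tenths. At 0.1 kcal/mol too low, the estimate's miss is smaller than the card's mean error of 1.8 kcal/mol. At the saddle point, C3-C1: between 2.20 Å and 2.29 Å in eight of ten of the card's reactions, 2.24 Å by the card's estimate, 2.24 Å in the calculation; O9-C5: between 2.11 Å and 2.25 Å in eight of ten of the card's reactions, 2.20 Å by the card's estimate, 2.18 Å in the calculation. As judged by how far its bonds have changed, the saddle point is early.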